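The step `[N-:4]=[N+:6]=[O:8].CC(=O)N[CH:5]=[CH2:3]>>CC(=O)N[C@H:5]1[O:8][N:6]=[N:4][CH2:3]1` calls for two new bonds, O8-C5 and N4-C3. O8-N6 drops to a single bond and C5-C3 drops to a single bond, while N4-N6 is drawn double on both sides. O8 and N4 are the two ends of the chain N4-N6-O8. C5 and C3 are the two carbons of the alkene unit: C5 bears the amide nitrogen, and C3 is a methylene end. The drawn product contains a ring of five atoms, running C5, O8, N6, N4, C3 and back to C5, with the amide nitrogen on C5. The step drawn here, read from left to right, is a 1,3-dipolar cycloaddition of nitrous oxide to an alkene. The saddle point and the minima on both sides were optimised at B3LYP-D3(BJ)/def2-SVP in the gas phase. At that saddle point the reacting atoms form a ring of five atoms. All other levels here take those structures unchanged and supply single-point energies. How high is the saddle point at the level of its own geometry? What does each other level give for the barrier and the reaction energy, and how far does each barrier lie from the reference? Unless something else is named, an energy here is an electronic energy at B3LYP-D3(BJ)/def2-SVP in the gas phase and a barrier is counted from the separated molecules. The calculation gives a 22.0 kcal/mol barrier at B3LYP-D3(BJ)/def2-SVP in the gas phase, in electronic energy, above the separated molecules. Closing the ring comes with a reaction energy of -5.9 kcal/mol at B3LYP-D3(BJ)/def2-SVP in the gas phase, in electronic energy, between the separate, relaxed molecules of the two sides. Next, the structures stay fixed for a further single point. This single point yields a 24.3 kcal/mol barrier at B3LYP/6-31G(d)//B3LYP-D3(BJ)/def2-SVP in the gas phase, in electronic energy, above the separated molecules. For the whole step it assigns a reaction energy of -7.6 kcal/mol at B3LYP/6-31G(d)//B3LYP-D3(BJ)/def2-SVP in the gas phase, in electronic energy, between the separate, relaxed molecules of the two sides. With B3LYP-D3(BJ)/def2-SVP as the reference, B3LYP/6-31G(d)//B3LYP-D3(BJ)/def2-SVP gives a barrier, counted from the separated molecules, that is 2.3 kcal/mol higher, in electronic energy in the gas phase. Once again the structures stay unchanged for one more single point. That single point brings a 30.7 kcal/mol barrier at M06-2X/def2-TZVP//B3LYP-D3(BJ)/def2-SVP in the gas phase, in electronic energy, above the separated molecules. For the whole step it assigns a reaction energy of -8.8 kcal/mol at M06-2X/def2-TZVP//B3LYP-D3(BJ)/def2-SVP in the gas phase, in electronic energy, between the separate, relaxed molecules of the two sides. With B3LYP-D3(BJ)/def2-SVP as the reference, M06-2X/def2-TZVP//B3LYP-D3(BJ)/def2-SVP gives a barrier, counted from the separated molecules, that is 8.7 kcal/mol higher, in electronic energy in the gas phase.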